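Begin with what the forecaster could see, and what not. It saw the two structures, the product and the bonds that change, and you see the same: `[H]/[N:4]=[CH:9]\C.C/[N:6]=[CH:3]/N>>C[N:6]1[C@H:9](C)[NH:4][C@@H:3]1N`. It saw no number of the calculation, so for the next few minutes you have none either. Partner A is `C/[N:6]=[CH:3]/N`, which bears C3 and N6, and partner B is `[H]/[N:4]=[CH:9]\C`, which bears N4 and C9.

Read the labels with me. In partner A, C3 carries the amino group and a double bond to N6, and N6 carries a methyl group. In partner B, C9 carries a methyl group and a double bond to N4, and N4 carries a hydrogen. What has to happen? C3-N4 forms and N6-C9 forms, which closes a ring of four atoms: C3, N4, C9, N6. C3-N6 drops to a single bond, and so does C9-N4.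

So how would you reason from there? The forecaster reasoned that the amino group on C3 would push electron density through C3 onto N6. It expected N6 to be a strong nucleophile for that reason, and it expected C3 to be a poor electrophile. The forecaster judged that C9 would be the more electrophilic carbon since it carried only a methyl group. N4 was thought to be a moderate nucleophile. The forecaster expected N6-C9 to be short at the transition state, and it expected C3-N4 to stay at a considerably longer distance. The forecaster argued that closing C3-N4 would require N4 to attack a carbon already full of donor density. It reasoned that a formally forbidden closure to a ring of four atoms would cost energy, and it expected the polarisation of the two partners to soften that cost. The forecaster concluded that one short contact and one long contact would put the transition state roughly midway overall, and that it should be called central.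

Now open the calculation. Where do the two new bonds stand at the saddle point? Begin with N6-C9. The optimised structure has N6-C9 at 1.91 Å at the transition state. The forecast of 1.95 Å for N6-C9 came out 0.04 Å too long, which counts as a hit. Now the other new bond: the calculation finds C3-N4 at 2.10 Å. The forecast of 2.25 Å for C3-N4 came out 0.15 Å too long, which counts as a hit. For scale, look at the finished ring, which shows N6-C9 at 1.47 Å at the product end of the path and C3-N4 at 1.50 Å.

What does it cost to reach that arrangement? The level is ωB97M-V/def2-TZVP//B3LYP-D3(BJ)/def2-SVP in the gas phase and the energies are given in electronic energy, unless something else is named; a barrier is counted from the separated molecules. Take the two partners apart at the saddle point and ask what each has paid in shape: the electronic distortion energy of partner A at B3LYP-D3(BJ)/def2-SVP in the gas phase, 19.5 kcal/mol, is larger than that of partner B, 11.4 kcal/mol. Then put the two distorted partners back side by side, and you meet an electronic interaction energy of 16.8 kcal/mol between the two distorted partners at the transition state at B3LYP-D3(BJ)/def2-SVP in the gas phase. And how high is the whole climb? The barrier in electronic energy above the separated molecules in the gas phase, always with the saddle point and the minima on both sides as optimised at B3LYP-D3(BJ)/def2-SVP, comes to 47.6 kcal/mol at B3LYP-D3(BJ)/def2-SVP, 51.1 kcal/mol at M06-2X/def2-TZVP and 50.0 kcal/mol at ωB97M-V/def2-TZVP. The blind forecast of 32.0 kcal/mol for the barrier in electronic energy above the separated molecules at ωB97M-V/def2-TZVP//B3LYP-D3(BJ)/def2-SVP in the gas phase came out 18.0 kcal/mol too low.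

One question remains: what does the saddle point look like, and how far have the bonds come? A word on the terms: by bond order is meant the Wiberg bond order in the IAO basis, by charge the IAO charge, at B3LYP-D3(BJ)/def2-SVP. Look at the new bonds, with a C3-N4 bond order of 0.31 at the transition state and an N6-C9 bond order of 0.42. The drawn double bonds carry a C3-N6 bond order of 1.17 and a C9-N4 bond order of 1.36. What about charge between the partners? Partner A has given up 0.14 e of charge at the transition state, and partner B has taken up 0.14 e of charge at the transition state. Set against the whole change in bond order, where does each new bond stand? C3-N4 stands at 33% of its change in bond order at the transition state, and N6-C9 stands at 43% of its change in bond order. On average the two forming bonds stand at 38% of their change in bond order. The blind forecast that the transition state would be central does not hold: the saddle point is early.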